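Problem. The enol ester `C=C(OC(C)=O)C(=O)O` rearranges to the single product `CC(=O)CC(=O)C(=O)O`, written with labels as `C[C:3](=O)[O:7][C:4](C(=O)O)=[CH2:8]>>C[C:3](=O)[CH2:8][C:4](C(=O)O)=[O:7]`. How high is the barrier above the reactant, and where between the two sides does the transition state stand? The convention for the answer comes next. Bond orders (Wiberg, IAO basis) and IAO charges are ours, at B3LYP-D3(BJ)/def2-SVP on the geometries of the RGD1 data set. The saddle point and the energies are that set's own: electronic energies at B3LYP-D3/TZVP in the gas phase, each side as the set optimised it. The set assigned the saddle point to this reaction with a trained classifier, and it reports no path followed from it at a DFT level.

Solution. In the reactant the acetyl carbon C3 is bonded to O7, O7 to C4, and C4 carries a double bond to the methylene carbon C8 as well as the carboxylic acid group. In the product C3 is bonded to C8, and O7 is the oxygen of a keto group on C4. Two bonds are exchanged: C3-C8 forms and C3-O7 breaks. Around them, C4-O7 rises to a double bond and C4-C8 drops to a single bond. The reacting atoms C3, O7, C4 and C8 close a ring of four atoms at the transition state.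

The forecaster reasoned that a four-membered cyclic transition state overlaps poorly, so that the barrier should be high. It reasoned that the acid group on C4 would make C8 a weaker nucleophile, which should add to the cost. The forecaster thought that nothing in the acetyl group would ease the migration. For the geometry, the forecaster pictured a tight ring with a fairly even exchange, in which the new bond should be long and the old one should be stretched but not gone.

For the height of the saddle point the calculation gives a barrier above the reactant that comes to 51.0 kcal/mol. On the barrier: the blind forecast of 49.0 kcal/mol for the barrier was 2.0 kcal/mol too low, which counts as a hit. The two sides are set against each other by a reaction energy of 1.3 kcal/mol. For the back reaction the calculation gives a 49.8 kcal/mol reverse barrier above the product.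

The geometry of the ring is the next question, and the calculation gives 2.27 Å for C3-C8 and 2.00 Å for C3-O7 at the transition state. On the forming bond: the forecast of 2.05 Å for C3-C8 was 0.22 Å too short. On the breaking bond: the forecast of 1.90 Å for C3-O7 was 0.10 Å too short, which counts as a hit. On how much of the change in bond order has been made: C3-C8 has made 29% of its change in bond order, and C3-O7 has made 71% of its change in bond order. With breaking ahead of forming, the exchange is less even than the forecaster pictured. For the pair, on average the two forming and breaking bonds stand at 50% of their change in bond order. On the position of the saddle point: this is a central transition state.

In short: a barrier of 51.0 kcal/mol above the reactant at B3LYP-D3/TZVP; a central transition state.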